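`C[C:4](=[CH2:7])[C:6](F)=[CH2:1].C1CC1[CH:9]=[O:8]>>C[C:4]1=[C:6](F)[CH2:1][C@@H:9](C2CC2)[O:8][CH2:7]1`

`C[C:4](=[CH2:7])[C:6](F)=[CH2:1].C[CH:9]=[O:8]>>C[C:4]1=[C:6](F)[CH2:1][C@H:9](C)[O:8][CH2:7]1`

Each of the two reactions drawn here, read from left to right, is a hetero-Diels-Alder reaction of a diene with a heterodienophile.

The one change between the two drawings sits on C9: the cyclopropyl member carries a cyclopropyl group there, the methyl member a methyl group. The diene is the same molecule in each, a chain of four carbons running C1, C6, C4, C7, with double bonds C1-C6 and C4-C7, fluorine on C6 and a methyl group on C4. The partner is an aldehyde, with C9 double-bonded to O8 and carrying one hydrogen: cyclopropanecarbaldehyde in the cyclopropyl member, acetaldehyde in the methyl member. In both reactions two new bonds form, C1-C9 and C7-O8. C1-C6 and C4-C7 drop to single bonds, C9-O8 drops to a single bond, and C6-C4 rises to a double bond. The varied group therefore stands directly on an atom that gains a bond, and the bond that joins it to C9 is drawn alike on both sides. Each product is a dihydropyran, a six-membered ring with one oxygen. Its ring runs O8, C7, C4, C6, C1, C9, and C9 is a stereocentre.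

The zero of both barriers is the separated molecules; no lower barrier is named where the two lie within 1.0 kcal/mol; each structure is the one optimised in the gas phase, with the solvent model added by a single-point calculation; the kind of energy and the level stay the same throughout: electronic energy, at B3LYP-D3(BJ)/def2-SVP.

The cyclopropyl member's barrier stands at 24.4 kcal/mol and the methyl member's at 21.7 kcal/mol in the gas phase, a gap of 2.7 kcal/mol with the methyl member as the lower.

In a conductor-like polarizable continuum model of acetonitrile the barrier is 25.1 kcal/mol for the cyclopropyl member and 23.1 kcal/mol for the methyl member; the gap is 2.0 kcal/mol, and the lower barrier is the methyl member's.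

The cyclopropyl member's barrier moves by +0.7 kcal/mol from the gas phase to the conductor-like model of acetonitrile, the methyl member's by +1.4 kcal/mol; the methyl member's barrier less the cyclopropyl member's makes a gap of -2.7 kcal/mol before the change and of -2.0 kcal/mol after, a move of 0.7 kcal/mol.

Among 501 counted pairs that 513 reactions of the class form, 0.9 kcal/mol is the median size of a barrier's move and 0.6 kcal/mol that of a gap's; eight of ten gaps move by 1.3 kcal/mol or less; where the gap is called in the gas phase, in 350 pairs, the order holds in the conductor-like model of acetonitrile in 322, turns in none and is too close to call in 28; this pair is among those counted.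

When a further pair of the class is taken up, the gap in the gas phase carries over to the conductor-like model of acetonitrile as it is, within 1.3 kcal/mol in eight cases of ten; the barriers themselves move somewhat further: 0.9 kcal/mol in the median against 0.6 kcal/mol, less than twice as far; how true the continuum model is lies outside these numbers.

Here the gap moves by 0.7 kcal/mol, which is within the allowance of 1.3 kcal/mol; the pair's order holds: the methyl member has the lower barrier in the gas phase and in the conductor-like model of acetonitrile.

How often such an estimate holds was counted on some computed cases of the class; for further cases it may hold less often.

The members are compared by their exo transition states, and the endo ones are left out.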